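`Fc1cccc([C@@H:6]([CH2:8][CH:3]=[CH2:5])[CH:2]=[CH2:4])c1`

A: Start with the ring of atoms in which the bonds change: C6, C2, C4, C5, C3 and C8. In the reactant `Fc1cccc([C@@H:6]([CH2:8][CH:3]=[CH2:5])[CH:2]=[CH2:4])c1` the chain runs from C4 through C2, C6, C8 and C3 to C5, and the two methylene ends C4 and C5 are not bonded to each other.

B: And the product `Fc1cccc(/[CH:6]=[CH:2]\[CH2:4][CH2:5][CH:3]=[CH2:8])c1` joins them. Which bonds have to change for that?

A: C5-C4 forms and C8-C6 breaks. C6-C2 rises to a double bond and C3-C8 rises to a double bond. C2-C4 drops to a single bond, and C5-C3 drops to a single bond. The fluorophenyl ring stays on C6 throughout.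

B: What shape does the saddle point take?

A: The reacting atoms form a ring of six atoms at the saddle point, in a chair. That geometry, and the minima on both sides of it, were optimised at B3LYP-D3(BJ)/def2-SVP in the gas phase.

B: Then the other levels are single points on those structures. How high is the barrier, and how far does the number differ from one level to the next?

A: The convention comes before any energy: barriers are counted from the reactant at its lowest located minimum; unless something else is named they are given in electronic energy, in the gas phase, at B3LYP-D3(BJ)/def2-SVP.

B: Good. Now the barriers.

A: For this saddle point, the barrier in electronic energy above the reactant at its lowest located minimum in the gas phase, always with the saddle point and the minima on both sides as optimised at B3LYP-D3(BJ)/def2-SVP, comes to 31.2 kcal/mol at B3LYP-D3(BJ)/def2-SVP, 34.6 kcal/mol at B3LYP/6-31G(d) and 36.7 kcal/mol at M06-2X/def2-TZVP.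

B: What about the energy of the product side against the reactant side?

A: The geometry's own level yields a reaction energy of -4.3 kcal/mol in electronic energy between the separate, relaxed molecules of the two sides at B3LYP-D3(BJ)/def2-SVP in the gas phase. Next stands a reaction energy of -5.0 kcal/mol in electronic energy between the separate, relaxed molecules of the two sides at B3LYP/6-31G(d)//B3LYP-D3(BJ)/def2-SVP in the gas phase. The third level has a reaction energy of -2.7 kcal/mol in electronic energy between the separate, relaxed molecules of the two sides at M06-2X/def2-TZVP//B3LYP-D3(BJ)/def2-SVP in the gas phase.

B: Back to the barrier, then. What is each shift against the geometry's own level, in the same order?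

A: Set against B3LYP-D3(BJ)/def2-SVP, B3LYP/6-31G(d)//B3LYP-D3(BJ)/def2-SVP raises the barrier, counted from the reactant at its lowest located minimum, by 3.4 kcal/mol, both in electronic energy in the gas phase.

B: And the third level?

A: Set against B3LYP-D3(BJ)/def2-SVP, M06-2X/def2-TZVP//B3LYP-D3(BJ)/def2-SVP raises the barrier, counted from the reactant at its lowest located minimum, by 5.5 kcal/mol, both in electronic energy in the gas phase.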